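On seeing `C/[CH:8]=[CH:4]/[CH2:5][O:3]/[CH:7]=[CH:6]/C#N` the forecaster thought of one six-atom shift. The drawn structures say what has to happen on the way to `C[C@@H:8]([CH:4]=[CH2:5])[C@@H:6](C#N)[CH:7]=[O:3]`. O3-C5 breaks and C6-C8 forms. The enol ether end becomes an aldehyde, and a vinyl group is left where the crotyl double bond used to be. The cyano group stands on C6 and a methyl group on C8, and these two carbons become the two stereocentres of the product.

The forecaster reasoned that the cyano group on C6 would steady any charge building up at that carbon. It reasoned that the parent ether without substituents would give the baseline for the climb, and that the cyano group should take something off that baseline. The methyl group on C8 was expected to matter only mildly. On geometry, the forecaster pictured a saddle point in which the carbon-oxygen bond would already be stretched while the new carbon-carbon contact would still be long. It thought that the cyano group would draw C6 closer to C8 than in the parent case. The forecaster argued that the stable aldehyde would make the step give off energy, and that this should pull the saddle point toward the reactant side. Its final guess on that question was a central transition state.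

Now to the calculation. The reacting atoms form a chair-shaped ring of six at the saddle point, which carries a single imaginary frequency of 341i cm-1. The optimised structure has C6-C8 measuring 2.45 Å at the transition state. On this distance, the forecast of 2.20 Å for C6-C8 is 0.25 Å shorter than the calculated value. For scale, the finished bond shows up as C6-C8 measuring 1.56 Å at the product end of the path. The ether bond starts with O3-C5 measuring 1.44 Å at the reactant end of the path, and the saddle point has O3-C5 measuring 2.05 Å at the transition state. The forecast of 1.98 Å for O3-C5 is 0.07 Å shorter than the calculated value and counts as a hit.

Lengths alone do not say how much bonding is left, and for that a convention is needed: the charges are IAO charges and the bond orders are of Wiberg's kind, in the IAO basis, at B3LYP-D3(BJ)/def2-SVP. By that count, O3-C5 stands at 65% of its change in bond order at the transition state, while C6-C8 stands at 27% of its change in bond order. In the calculation, along the path O3-C5 changes before C6-C8, and along the path the bonds change in one stage. The oxygen carries a charge of -0.30 e on O3 at the reactant end of the path and then a charge of -0.42 e on O3 at the transition state. Averaging over the pair, on average the two forming and breaking bonds stand at 46% of their change in bond order. As for where the saddle point lies on the way across, the blind forecast that the transition state would be central holds: this is a central transition state.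

That leaves the energies, and a word on how they are counted: what follows is electronic energy at ωB97M-V/def2-TZVP on geometries from B3LYP-D3(BJ)/def2-SVP in the gas phase wherever nothing else is named, with each barrier counted from the minimum at the reactant end of the path. The aldehyde side comes out with a reaction energy in electronic energy between the minima at the two ends of the path at ωB97M-V/def2-TZVP//B3LYP-D3(BJ)/def2-SVP in the gas phase that comes to -9.9 kcal/mol. A continuum of solvent was tried as well: going from the gas phase to the SMD (solvation model based on density) continuum model of acetonitrile at B3LYP-D3(BJ)/def2-SVP, in electronic energy, moves the barrier, counted from the reactant at its lowest located minimum, by 0.5 kcal/mol, which counts as about the same. The functional used for the geometry yields a 25.3 kcal/mol barrier in electronic energy above the minimum at the reactant end of the path at B3LYP-D3(BJ)/def2-SVP in the gas phase. Another functional on the same geometry yields a 32.2 kcal/mol barrier in electronic energy above the minimum at the reactant end of the path at M06-2X/def2-TZVP//B3LYP-D3(BJ)/def2-SVP in the gas phase. The reference method returns a 31.0 kcal/mol barrier in electronic energy above the minimum at the reactant end of the path at ωB97M-V/def2-TZVP//B3LYP-D3(BJ)/def2-SVP in the gas phase. Against that figure, the blind forecast of 24.0 kcal/mol for the barrier in electronic energy above the minimum at the reactant end of the path at ωB97M-V/def2-TZVP//B3LYP-D3(BJ)/def2-SVP in the gas phase lies 7.0 kcal/mol under the calculated value.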